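`C[n:9]1[n:7][c:2](-c2ccc(F)cc2)[o:3][c:6]1=O`

A methyl group sits on N9 and a para-fluorophenyl group sits on C2 in `C[n:9]1[n:7][c:2](-c2ccc(F)cc2)[o:3][c:6]1=O>>C[N-:9][N+:7]#[C:2]c1ccc(F)cc1.O=[C:6]=[O:3]`. The step drawn here, read from left to right, is a loss of carbon dioxide from a 1,3,4-oxadiazol-2(3H)-one to a nitrile imine. The reactant is a single five-membered ring: reading around it, the atoms are N9, N7, C2, O3 and C6, with C6 bonded back to N9. N9 bears the methyl group. N7 carries no substituent and stands between N9 and C2. C2 carries the aryl group, whose fluorine stands para to the point of attachment. O3 is the only oxygen in the ring, and it links C2 to C6. C6 bears an exocyclic oxygen as a carbonyl group, and its two ring neighbours are O3 and N9. Two ring bonds break, C2-O3 and N9-C6. They share no atom, and they lie on opposite sides of the ring. Cutting both divides the ring into two fragments: one contains N9, N7 and C2 with their substituents, and the other contains O3 and C6 with the exocyclic oxygen. In the smaller fragment, C6-O3 rises to a double bond, and C6 now bears two double bonds to oxygen. In the larger fragment, C2-N7 rises to a triple bond, and C2 now bears that triple bond and the aryl group. N7 now carries a positive formal charge. N9, with its methyl group, now carries a negative formal charge. B3LYP-D3(BJ)/def2-SVP, gas phase, for energies, geometries and harmonic frequencies alike; in this class one molecule passes through the saddle point, and both barriers count from the reactant at its lowest located minimum. Added here is the change in zero-point energy, the energy that a molecule's vibrations keep even at absolute zero. A correction of -3.1 kcal/mol leads from 54.9 kcal/mol in electronic energy to 51.8 kcal/mol with zero-point energy. 83 reactions counted for the class: a median correction of -3.3 kcal/mol, four in five between -3.6 kcal/mol and -3.0 kcal/mol. Taking 3.3 kcal/mol off the electronic barrier of each of these reactions gave the one with zero-point energy to within 0.3 kcal/mol in at least four cases in five: the margin to keep. Here: 51.6 kcal/mol with the median correction, 51.8 kcal/mol by the calculation: 0.2 kcal/mol apart, inside the margin.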